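Which bonds have to be made and broken, and between which labelled atoms, in `C/[N:2]=[N+:9](\C)[N-:6]C.C[C:4]#[CH:7]>>C[N:2]1[N:9](C)[N:6](C)[C:4](C)=[CH:7]1`?

The step drawn here, read from left to right, is a 1,3-dipolar cycloaddition of an azimine to an alkyne.

What is each molecule? The azimine, `C/[N:2]=[N+:9](\C)[N-:6]C`, is an open chain of three nitrogen atoms, N2, N9 and N6, and each of the three carries one methyl group. N2 is joined to N9 by a double bond, and N9 is joined to N6 by a single bond. The formal charges stand on the chain: plus on N9, minus on N6, none on N2. The alkyne, `C[C:4]#[CH:7]`, is propyne: C4 and C7 share a triple bond, C4 carries a methyl group and C7 carries a hydrogen atom.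

Which bonds form? The ends of the nitrogen chain are N2 and N6, and the ends of the triple bond are C7 and C4. Two bonds form. N2-C7 links the doubly bonded end of the chain to the alkyne carbon that bears the hydrogen atom. N6-C4 links the negatively charged end of the chain to the alkyne carbon that bears the methyl group.

Which bonds break? No pair of atoms bonded in the reactants is parted in the product. N2-N9 drops to a single bond. C7-C4, a triple bond in the alkyne, is drawn as a double bond in the product.

What shape do the reacting atoms take at the saddle point? There they form a ring of five atoms.

What is new in the product? The structure `C[N:2]1[N:9](C)[N:6](C)[C:4](C)=[CH:7]1` holds a five-membered ring made of the three nitrogen atoms and the two former alkyne carbons, and no atom in it bears a formal charge.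

Counted from the separated molecules; in this class two molecules meet at the saddle point; all at B3LYP-D3(BJ)/def2-SVP, geometries and harmonic frequencies too, as ideal gases at 298.15 K and 1 atm each.

Added here are the changes in zero-point energy and thermal enthalpy and the entropy term, which is minus the temperature times the change in entropy.

In electronic energy 16.1 kcal/mol, in free energy 28.5 kcal/mol: this reaction's correction comes to +12.4 kcal/mol.

By itself the entropy term is +11.9 kcal/mol: two molecules that moved freely are one unit at the saddle point, and that motion is now vibration.

Over 338 counted reactions of the class: a median of +13.7 kcal/mol, +12.1 kcal/mol to +14.7 kcal/mol for four in five; here it lies inside that range.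

Adding 13.7 kcal/mol to the electronic barrier of each of these reactions gave the one in free energy to within 1.6 kcal/mol in at least four cases in five: the margin to keep.

16.1 kcal/mol plus 13.7 kcal/mol makes 29.8 kcal/mol; computed: 28.5 kcal/mol; the gap, 1.3 kcal/mol, lies inside the margin.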